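Read by atom labels, the bonds to be made and broken stand in the reaction as drawn, `C[c:4]1[n:8][cH:9][cH:2][n:7][n:3]1.NC(=O)[CH:11]=[CH2:1]>>C[C@:4]12[N:8]=[CH:9][C@H:2]([N:7]=[N:3]1)[CH2:1][C@@H:11]2C(N)=O`: C4-C11 and C2-C1 form, and no bond breaks outright. The step drawn here, read from left to right, is a Diels-Alder reaction of an azine with an alkene.

The azine is `C[c:4]1[n:8][cH:9][cH:2][n:7][n:3]1`, a six-membered ring of three nitrogen and three carbon atoms. Going round it from the carbon that bears the methyl group, the ring runs C4, N8, C9, C2, N7, N3 and back to C4. N3 and N7 are neighbours, whereas N8 stands apart from them, between C4 and C9. The alkene is `[CH2:1]=[CH:11]C(N)=O`, acrylamide: C11 bears the amide group and one hydrogen, and C1 is a methylene end.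

The two ring atoms that react, C4 and C2, are separated by two atoms on either path round the ring: N3 and N7 on one path, N8 and C9 on the other. They are not alike as drawn. C4 carries the methyl group and has a nitrogen on each side. C2 carries a hydrogen and has N7 on one side and C9 on the other. The two alkene carbons differ as well, and the drawing pairs them in one way: the methyl-bearing C4 is joined to the amide-bearing C11, and the hydrogen-bearing C2 is joined to the methylene end C1.

The other bonds on the list all lie within the old skeletons. C11-C1 drops to a single bond. N3-N7 rises to a double bond, and N8-C9 rises to a double bond. C4-N3, C4-N8, N7-C2 and C9-C2 each drop to a single bond.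

The product is `C[C@@:4]12[N:8]=[CH:9][C@@H:2]([CH2:1][C@@H:11]1C(N)=O)[N:7]=[N:3]2`, which holds every atom of both reactants. It is bicyclic, with C4 and C2 as the bridgeheads and three bridges of two atoms each: N3 and N7, N8 and C9, C11 and C1. C4 now bears the methyl group, N3, N8 and C11, and no hydrogen. The amide group remains on C11, the atom next to C4 in its bridge.

Counted from the complex of the two partners, the energies are electronic, at B3LYP-D3(BJ)/def2-SVP in the gas phase; how far a bond has come is measured by the share made of its change in Wiberg bond order from end to end of the path. The step has a barrier of 23.1 kcal/mol and a reaction energy of -5.5 kcal/mol. At the saddle point C4-C11 measures 2.19 Å (bond order 0.36) and C2-C1 measures 2.06 Å (bond order 0.45). There the two forming bonds have come 43% of their way on the mean; in its class, 210 steps computed alike, the median is 42% and eight of ten lie between 39% and 44%: this step lies at the upper edge of that span. Of these steps the half with a reaction energy of -7.0 kcal/mol or under has its saddle points at a median of 41%, the other half at 43%: in this class the bonds have come less far at the saddle points of the more downhill steps; this step is of the less downhill half. Its class beside two others computed alike, in the order of their median reaction energies; each gives that median and the median of how far the bonds have come at the saddle points: a Diels-Alder reaction with an alkyne as the dienophile, 78 steps: -54.9 kcal/mol, 29%; a [2+2] cycloaddition of a ketene with an alkene to a cyclobutanone, 53 steps: -28.4 kcal/mol, 41%; this step's class, 210 steps: -7.0 kcal/mol, 42%. For steps of this kind the more reliable ωB97M-V/def2-TZVP puts the reaction energy about 6 kcal/mol lower than B3LYP-D3(BJ)/def2-SVP does, which would make it about -12 kcal/mol for this step. At ωB97M-V/def2-TZVP the median reaction energy for this step's class would be about -13 kcal/mol in place of -7.0 kcal/mol.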